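`C[C@H:3]1[C:6](=O)[CH:1]=[C:5]1c1ccccc1Cl>>C/[CH:3]=[C:5](/c1ccccc1Cl)[CH:1]=[C:6]=O`

`CO[C:5]1=[CH:1][C:6](=O)[C@@H:3]1C>>CO/[C:5]([CH:1]=[C:6]=O)=[CH:3]/C`

Each of the two reactions drawn here, read from left to right, is an electrocyclic ring opening of a cyclobutenone to a vinylketene.

In the 2-chlorophenyl member and the methoxy member alike, the reactant is a cyclobutenone: a four-membered ring of carbon atoms with one ketone, one ring double bond and one stereocentre. Around the ring the atoms run C6, C1, C5, C3 and back to C6. C6 is the carbonyl carbon, C1 carries one hydrogen and is joined to C5 by the ring double bond, and C3, the stereocentre, bears a methyl group and one hydrogen. One bond breaks, C6-C3, and none forms, which opens the ring. C6-C1 rises to a double bond, C5-C3 rises to a double bond, and C1-C5 drops to a single bond. The one group that is changed stands on C5: a benzene ring attached through a carbon whose neighbouring ring position holds the chlorine in the 2-chlorophenyl member, and a methoxy group attached through its oxygen in the methoxy member. C5 is no end of the breaking bond; it stands next to C3, which is one end, and both of its ring bonds change order. Each product is an open-chain vinylketene, with C6 as the ketene carbon at one end and the methyl group on C3 at the other.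

Gaps of 1.0 kcal/mol or less are left uncalled; every barrier below is an electronic energy in the gas phase; both levels use one set of geometries, optimised at B3LYP-D3(BJ)/def2-SVP; the zero of both barriers is the reactant at its lowest located minimum. At M06-2X/def2-TZVP the barrier is 31.7 kcal/mol for the 2-chlorophenyl member and 29.9 kcal/mol for the methoxy member: the methoxy member has the lower barrier, by 1.8 kcal/mol. At ωB97M-V/def2-TZVP, the 2-chlorophenyl member has a barrier of 32.4 kcal/mol and the methoxy member one of 30.6 kcal/mol; the gap is 1.8 kcal/mol, and the lower barrier is the methoxy member's. With the change of level the 2-chlorophenyl member's barrier moves by +0.7 kcal/mol and the methoxy member's by +0.7 kcal/mol; the gap, the methoxy member's barrier less the 2-chlorophenyl member's, stays at -1.8 kcal/mol: unchanged to the tenth. For the 350 pairs counted in this class, which 307 reactions make up, 0.8 kcal/mol is the median size of a barrier's move and 0.2 kcal/mol that of a gap's; eight of ten gaps move by 0.4 kcal/mol or less; where the gap is called at M06-2X/def2-TZVP, in 223 pairs, the order holds at ωB97M-V/def2-TZVP in 205, turns in none and is too close to call in 18; this pair is among those counted. Where a further pair of the class comes in, the estimate of the gap at ωB97M-V/def2-TZVP is the gap at M06-2X/def2-TZVP, to within 0.4 kcal/mol in eight cases of ten; against a gap's 0.2 kcal/mol, a barrier's own median move is 0.8 kcal/mol: twice as much or more; these numbers are on the change of level alone, not on how true either level is. For this pair the gap's move is 0.0 kcal/mol: within the 0.4 kcal/mol that covers eight cases of ten; and the order stands: the lower barrier is the methoxy member's at M06-2X/def2-TZVP and at ωB97M-V/def2-TZVP.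

How often such an estimate holds was counted on some computed cases of the class; for further cases it may hold less often.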